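Put yourself where the forecaster sat. It could see the structures and the question it was asked, and it could see which bonds change. It could see none of the calculation's numbers, no energy and no length. You start from the same place, with the reaction as drawn: `C/[CH:8]=[CH:3]/[CH:9]=[CH:6]/Cl.CCC[CH:7]=[O:5]>>CCC[C@H:7]1[C@@H:8](C)[CH:3]=[CH:9][C@@H:6](Cl)[O:5]1`.

The step drawn here, read from left to right, is a hetero-Diels-Alder reaction of a diene with a heterodienophile.

Partner A is `C/[CH:8]=[CH:3]/[CH:9]=[CH:6]/Cl`, which bears C3, C6, C8 and C9, and partner B is `CCC[CH:7]=[O:5]`, which bears O5 and C7.

Read the drawing with me. Partner A is a chain of four carbons in the order C8, C3, C9, C6, with a methyl group on C8 and a chlorine on C6. Double bonds are drawn at C8-C3 and C9-C6. Partner B carries a propyl group on C7, and C7-O5 is drawn as a double bond. On the product side C7 is bonded to C8 and O5 is bonded to C6, so a six-membered ring closes. Two bonds form, C8-C7 and C6-O5. C3-C9 rises to a double bond, C8-C3 and C9-C6 drop to single bonds, and C7-O5 drops to a single bond.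

What can you reason from this alone? The forecaster reasoned that the carbonyl of partner B meets partner A with no catalyst or Lewis acid to activate it. It thought that partner A should bring only weak activation. It expected the chlorine to cost a little reactivity. From that it guessed a value for the barrier.

And the two forming bonds? They were expected to be quite unequal. The forecaster argued that C7 should be the electrophilic end of partner B and C8 the nucleophilic end of partner A, so that C8-C7 should run ahead. It expected C6-O5 to stay the longer of the two, since oxygen should commit only once charge has built up. The forecaster concluded that a developed C8-C7 and a lagging C6-O5 should give a central transition state.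

Now open the calculation, and begin with the geometry. Where does the carbon-carbon bond stand at the saddle point? The optimised structure has C8-C7 at 2.01 Å at the transition state. On that length, the forecast of 2.05 Å for C8-C7 proved 0.04 Å too long, which counts as a hit.

What of the carbon-oxygen bond? Here the same structure places C6-O5 at 2.02 Å. The forecast of 2.40 Å for C6-O5 proved 0.38 Å too long.

Follow the path through to its close and you reach C8-C7 at 1.54 Å at the product end of the path and C6-O5 at 1.36 Å.

Lengths are one yardstick, and you need a second one now. Charges are IAO charges and bond orders are Wiberg bond orders in the IAO basis, at B3LYP-D3(BJ)/def2-SVP.

How far have the two new bonds come? The saddle point shows C8-C7 with a bond order of 0.49 at the transition state and C6-O5 with a bond order of 0.35. What about the bonds of the chain? There you find C3-C9 with a bond order of 1.45, C8-C3 with a bond order of 1.35 and C9-C6 with a bond order of 1.41. The carbonyl contributes C7-O5 with a bond order of 1.40.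

Now set these against the whole path. C8-C7 stands at 50% of its change in bond order, and C6-O5 stands at 32% of its change in bond order. At the transition state, C8-C7 is further along than C6-O5. The two forming bonds have made 41% of their change in bond order on average at the transition state, and the step has a synchronicity of 0.78 at the transition state. The blind forecast that the transition state would be central holds: this is a central transition state.

That leaves the energy. What does it cost to reach this structure? Unless something else is named, an energy here is an electronic energy at ωB97M-V/def2-TZVP on geometries from B3LYP-D3(BJ)/def2-SVP in the gas phase and a barrier is counted from the separated molecules.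

Start with the bill for deforming the two partners. The electronic distortion energy of partner B at B3LYP-D3(BJ)/def2-SVP in the gas phase, 17.2 kcal/mol, is smaller than that of partner A, 27.2 kcal/mol. Against that bill stands an electronic interaction energy of -22.1 kcal/mol between the two distorted partners at the transition state at B3LYP-D3(BJ)/def2-SVP in the gas phase.

Where does the step end up? The calculation arrives at a reaction energy of -27.3 kcal/mol in electronic energy between the separate, relaxed molecules of the two sides at ωB97M-V/def2-TZVP//B3LYP-D3(BJ)/def2-SVP in the gas phase.

And how high is the climb itself? One figure is a barrier that comes to 22.2 kcal/mol in electronic energy above the separated molecules at B3LYP-D3(BJ)/def2-SVP in the gas phase. The other figure is a barrier that comes to 26.3 kcal/mol in electronic energy above the separated molecules at ωB97M-V/def2-TZVP//B3LYP-D3(BJ)/def2-SVP in the gas phase. The blind forecast of 27.0 kcal/mol for the barrier in electronic energy above the separated molecules at ωB97M-V/def2-TZVP//B3LYP-D3(BJ)/def2-SVP in the gas phase proved 0.7 kcal/mol too high, which counts as a hit.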